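Let us put `FC(F)(F)C(F)(F)[C:6]#[C:4][CH2:8][O:2][CH:3]=[CH2:9]` on the board and read it slowly. O2 carries two carbon arms. One is a vinyl group, C3 doubly bonded to the terminal methylene C9. The other is the methylene C8, which leads into the triple bond between C4 and C6. On C6 sits a pentafluoroethyl group, right next to one of the reacting atoms. The product is `FC(F)(F)C(F)(F)[C:6]([CH2:9][CH:3]=[O:2])=[C:4]=[CH2:8]`.

We trace what has to happen between the two drawings. C9-C6 forms and O2-C8 breaks. C3-O2 rises to a double bond, which gives the aldehyde, and C9-C3 drops to a single bond. C8-C4 rises to a double bond while the alkyne bond C4-C6 is drawn as a double bond in the product, and these two make up the allene. At the saddle point the reacting atoms O2, C3, C9, C6, C4 and C8 form a ring of six atoms.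

How high is the climb to that ring, and what does the rearrangement give back? For the bookkeeping, what follows is electronic energy at B3LYP-D3(BJ)/def2-SVP in the gas phase wherever nothing else is named, with each barrier counted from the reactant at its lowest located minimum. At the geometry's own level we get a barrier of 24.1 kcal/mol in electronic energy above the reactant at its lowest located minimum at B3LYP-D3(BJ)/def2-SVP in the gas phase. For the other side of the step the same treatment yields a reaction energy of -26.7 kcal/mol in electronic energy between the separate, relaxed molecules of the two sides at B3LYP-D3(BJ)/def2-SVP in the gas phase.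

How does the number look when other levels are applied as single points to these optimised structures? We begin with the dispersion term switched off, which leaves a barrier of 26.6 kcal/mol in electronic energy above the reactant at its lowest located minimum at B3LYP/def2-SVP//B3LYP-D3(BJ)/def2-SVP in the gas phase. Stated as a difference, at B3LYP-D3(BJ)/def2-SVP, in electronic energy, the D3(BJ) dispersion term lowers the barrier, counted from the reactant at its lowest located minimum, by 2.6 kcal/mol.

Next we keep the dispersion term and exchange the basis set, and we find a barrier of 22.3 kcal/mol in electronic energy above the reactant at its lowest located minimum at B3LYP-D3(BJ)/6-31G(d)//B3LYP-D3(BJ)/def2-SVP in the gas phase. As for the shift, going from B3LYP-D3(BJ)/def2-SVP to B3LYP-D3(BJ)/6-31G(d)//B3LYP-D3(BJ)/def2-SVP, in electronic energy in the gas phase, lowers the barrier, counted from the reactant at its lowest located minimum, by 1.7 kcal/mol.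

With that second basis set retained we turn to another name on our list, which has a barrier of 27.0 kcal/mol in electronic energy above the reactant at its lowest located minimum at M06-2X/6-31G(d)//B3LYP-D3(BJ)/def2-SVP in the gas phase. Against our starting level, going from B3LYP-D3(BJ)/def2-SVP to M06-2X/6-31G(d)//B3LYP-D3(BJ)/def2-SVP, in electronic energy in the gas phase, raises the barrier, counted from the reactant at its lowest located minimum, by 2.9 kcal/mol. With the triple-zeta basis, going from B3LYP-D3(BJ)/def2-SVP to M06-2X/def2-TZVP//B3LYP-D3(BJ)/def2-SVP, in electronic energy in the gas phase, raises the barrier, counted from the reactant at its lowest located minimum, by 5.1 kcal/mol.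

One level remains, and for it going from B3LYP-D3(BJ)/def2-SVP to ωB97X-D/def2-SVP//B3LYP-D3(BJ)/def2-SVP, in electronic energy in the gas phase, raises the barrier, counted from the reactant at its lowest located minimum, by 3.3 kcal/mol.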